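I look at the drawing first: `CO/[CH:2]=[CH:6]/CCC/[CH:1]=[CH:3]/[C:9](F)=[CH2:7]>>CO[C@H:2]1[CH2:7][C:9](F)=[CH:3][C@H:1]2CCC[C@@H:6]21`. A methoxy group sits on C2. A fluorine sits on C9. C2 is double-bonded to C6, C1 to C3, and C9 to C7. Three methylene groups tie C6 to C1. Two bonds form: C7-C2 and C1-C6. C9-C3 rises to a double bond. C7-C9, C3-C1 and C2-C6 each drop to a single bond. The product holds a six-membered ring fused to a five-membered ring.

The step drawn here, read from left to right, is an intramolecular Diels-Alder reaction.

How high should this be? The forecaster thought that the methoxy group made the alkene electron-rich. It reasoned that the fluorine left the other partner only weakly electron-poor. The forecaster judged that the pairing gained little from polarization. It expected a barrier like that of an unactivated case. A trans ring fusion was expected to add energy in the transition state and in the product. The forecaster reasoned that turning two pi bonds into two sigma bonds should release a great deal of energy. It thought that the lost conjugation of the oxygen would trim that release, and that the trans fusion would trim it too.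

Now I commit to a number. Unless something else is named, an energy here is an electronic energy at ωB97M-V/def2-TZVP on geometries from B3LYP-D3(BJ)/def2-SVP in the gas phase and a barrier is counted from the reactant at its lowest located minimum. The calculation places the saddle point at a 35.9 kcal/mol barrier in electronic energy above the reactant at its lowest located minimum at ωB97M-V/def2-TZVP//B3LYP-D3(BJ)/def2-SVP in the gas phase. The blind forecast of 27.0 kcal/mol for the barrier in electronic energy above the reactant at its lowest located minimum at ωB97M-V/def2-TZVP//B3LYP-D3(BJ)/def2-SVP in the gas phase lies 8.9 kcal/mol under the calculated value.

I go on to the next kind of energy. Zero-point energy brings me to a 36.2 kcal/mol barrier in electronic energy with zero-point energy above the reactant at its lowest located minimum at ωB97M-V/def2-TZVP//B3LYP-D3(BJ)/def2-SVP in the gas phase. The barrier, counted from the reactant at its lowest located minimum, moves by 0.3 kcal/mol when electronic energy with zero-point energy takes the place of electronic energy at B3LYP-D3(BJ)/def2-SVP in the gas phase: the two values count as about the same.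

The enthalpy of activation is the heat content of the saddle point minus that of the reactant, with zero-point and thermal motion counted in. Here I write down a 35.0 kcal/mol barrier in enthalpy above the reactant at its lowest located minimum at ωB97M-V/def2-TZVP//B3LYP-D3(BJ)/def2-SVP in the gas phase.

Free energy comes after that, and I note a 39.5 kcal/mol barrier in free energy (harmonic, 1 atm) above the reactant at its lowest located minimum at ωB97M-V/def2-TZVP//B3LYP-D3(BJ)/def2-SVP in the gas phase. The barrier, counted from the reactant at its lowest located minimum, rises by 3.6 kcal/mol when free energy (harmonic, 1 atm) takes the place of electronic energy at B3LYP-D3(BJ)/def2-SVP in the gas phase. Treating the low modes separately, I get a 38.2 kcal/mol barrier in free energy (low modes after Grimme, 1 atm) above the reactant at its lowest located minimum at ωB97M-V/def2-TZVP//B3LYP-D3(BJ)/def2-SVP in the gas phase. The standard state is the last switch, and I note a 39.5 kcal/mol barrier in free energy (harmonic, 1 M) above the reactant at its lowest located minimum at ωB97M-V/def2-TZVP//B3LYP-D3(BJ)/def2-SVP in the gas phase and a 38.2 kcal/mol barrier in free energy (low modes after Grimme, 1 M) above the reactant at its lowest located minimum at ωB97M-V/def2-TZVP//B3LYP-D3(BJ)/def2-SVP in the gas phase.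

Where does the count begin? The minimum at the reactant end of the path is a starting point of its own, and from it I have a 33.1 kcal/mol barrier in electronic energy above the minimum at the reactant end of the path at ωB97M-V/def2-TZVP//B3LYP-D3(BJ)/def2-SVP in the gas phase.

Now the end of the step. I start with a reaction energy that comes to -28.6 kcal/mol in electronic energy between the minima at the two ends of the path at B3LYP-D3(BJ)/def2-SVP in the gas phase. I add a reaction energy that comes to -33.8 kcal/mol in electronic energy between the minima at the two ends of the path at ωB97M-V/def2-TZVP//B3LYP-D3(BJ)/def2-SVP in the gas phase. I also record a reaction energy that comes to -33.0 kcal/mol in electronic energy between the reactant and the product, each at its lowest located minimum at ωB97M-V/def2-TZVP//B3LYP-D3(BJ)/def2-SVP in the gas phase. The blind forecast of -38.0 kcal/mol for the reaction energy in electronic energy between the reactant and the product, each at its lowest located minimum at ωB97M-V/def2-TZVP//B3LYP-D3(BJ)/def2-SVP in the gas phase lies 5.0 kcal/mol under the calculated value.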